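Let's begin at the reactant end of the path, with the two partners as drawn and every bond still where the left side puts it: `CC/[CH:6]=[N+:4](/C)[O-:8].COC(=O)[CH:1]=[CH2:5]>>CC[C@@H:6]1[N:4](C)[O:8][C@H:1](C(=O)OC)[CH2:5]1`. The step drawn here, read from left to right, is a 1,3-dipolar cycloaddition of a nitrone to an alkene.

Take the left side apart with me. In `CC/[CH:6]=[N+:4](/C)[O-:8]`, C6 carries an ethyl group and a hydrogen, and it is doubly bonded to N4. N4 carries the positive charge and a methyl group. O8 is bonded to N4 and carries the negative charge. In `COC(=O)[CH:1]=[CH2:5]`, C1 and C5 share the double bond; C1 bears the ester group, and C5 is a methylene end.

Now read the right side. C5 is bonded to C6 and O8 is bonded to C1, so two bonds form and a ring closes. Count its atoms with me: C6, N4, O8, C1 and C5, five in all. The formal charges on N4 and O8 are gone. C6-N4 drops to a single bond, and C5-C1 drops to a single bond too.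

You need two conventions for the walk along the path. The bond orders are of Wiberg's kind, in the IAO basis and the charges are IAO charges. What follows is electronic energy at B3LYP-D3(BJ)/def2-SVP in the gas phase, with each barrier counted from the complex of the two partners, wherever nothing else is named.

Put your eye on two pairs of atoms, C6 with C5 and O8 with C1. 1% of the way along the stretch of the path in which the bonds change, the electronic energy at B3LYP-D3(BJ)/def2-SVP in the gas phase lies 3.1 kcal/mol above the complex of the two partners; C6-C5 measures 2.79 Å (bond order 0.06), O8-C1 measures 2.67 Å (0.05).

Where does the transition state lie? The transition state lies at 51% of the stretch of the path in which the bonds change. And is it early or late? Judged by how far the bond changes have come, the transition state is early. The path has a single stage.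

How high is the climb to that saddle point? The calculation gives a 12.4 kcal/mol barrier at B3LYP-D3(BJ)/def2-SVP in the gas phase, in electronic energy, above the complex of the two partners. Right beside it stands a 16.4 kcal/mol barrier at ωB97M-V/def2-TZVP//B3LYP-D3(BJ)/def2-SVP in the gas phase, in electronic energy, above the complex of the two partners.

How far have C6-C5 and O8-C1 come on the other side of the saddle point? 75% of the way along the stretch of the path in which the bonds change, the electronic energy at B3LYP-D3(BJ)/def2-SVP in the gas phase lies 3.4 kcal/mol above the complex of the two partners; C6-C5 measures 1.69 Å (bond order 0.84), O8-C1 measures 2.00 Å (0.56). The point at 75% of that stretch is not the path's end: its energy stands 20.8 kcal/mol above the minimum at the product end of the path. The calculation finds a reaction energy of -17.4 kcal/mol at B3LYP-D3(BJ)/def2-SVP in the gas phase, in electronic energy, between the minima at the two ends of the path.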